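`Fc1ccc([N:9]=[N+:2]=[N-:6])cc1.C[C:5]#[C:8]c1ccccn1>>C[c:5]1[n:9](-c2ccc(F)cc2)[n:2][n:6][c:8]1-c1ccccn1`

`Fc1ccc([N:9]=[N+:2]=[N-:6])cc1.COC(=O)C[C:8]#[C:5]C>>COC(=O)C[c:8]1[n:6][n:2][n:9](-c2ccc(F)cc2)[c:5]1C`

The two reactions shown share their class: either one, taken from left to right as drawn, is a 1,3-dipolar cycloaddition of an azide to an alkyne.

The single change between the two structures is the group on C8: the 2-pyridyl member carries a 2-pyridyl group there, the (methoxycarbonyl)methyl member a (methoxycarbonyl)methyl group. The left-hand side of each reaction holds two molecules. One is para-fluorophenyl azide, with the chain of nitrogens N9, N2 and N6 and the aryl ring bonded to N9. The other is an alkyne with the triple bond C5-C8 and a methyl group on C5. The right-hand side holds one molecule, in which N9, N2, N6, C8 and C5 make up a ring of five atoms. For both members, the right-hand side has two bonds that the left-hand side lacks: N9-C5 and N6-C8. No bond is gone as drawn, and C5-C8, a triple bond on the left, is a ring bond on the right. The changed group stands directly on C8, an atom whose bonds change, on each side of each reaction. In the 2-pyridyl member, C8 is bonded to the pyridine carbon next to the pyridine nitrogen, which lies one atom further off. In the (methoxycarbonyl)methyl member, C8 is bonded to a methylene carbon, and the ester group begins one atom further off.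

Right-hand side less left-hand side, taken between the separate, relaxed molecules of the two sides: that is either member's reaction energy; what is compared throughout is the electronic reaction energy in the gas phase; the four numbers rest on the structures optimised at B3LYP-D3(BJ)/def2-SVP; lower means more negative or less positive, and a lower member is named only where the two differ by more than 1.0 kcal/mol.

At M06-2X/def2-TZVP the reaction energy of the 2-pyridyl member is -70.8 kcal/mol and that of the (methoxycarbonyl)methyl member -69.1 kcal/mol, so that the 2-pyridyl member lies 1.7 kcal/mol lower.

The 2-pyridyl member has a reaction energy of -75.2 kcal/mol at ωB97M-V/def2-TZVP, the (methoxycarbonyl)methyl member one of -73.6 kcal/mol: a difference of 1.6 kcal/mol, and the 2-pyridyl member lies lower.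

Run the (methoxycarbonyl)methyl member's reaction forwards and the 2-pyridyl member's backwards, on paper: the energy of that exchange is the (methoxycarbonyl)methyl member's reaction energy less the 2-pyridyl member's.

On going from M06-2X/def2-TZVP to ωB97M-V/def2-TZVP the reaction energy of the 2-pyridyl member shifts by -4.4 kcal/mol, the one of the (methoxycarbonyl)methyl member by -4.5 kcal/mol: the difference goes from +1.7 kcal/mol to +1.6 kcal/mol, a change of 0.1 kcal/mol.

In this class, where 697 pairs of 504 reactions are counted, a reaction energy shifts by 3.5 kcal/mol in the median, a difference by 0.2 kcal/mol (sizes only); eight in ten differences change by 0.4 kcal/mol at most; ranking is possible at M06-2X/def2-TZVP for 469 pairs: at ωB97M-V/def2-TZVP the ranking comes out the same in 432, opposite in none, too close to call in 37; this pair was itself counted for the class.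

Looking ahead to the next pair of this class, the difference at ωB97M-V/def2-TZVP can be put equal to the one at M06-2X/def2-TZVP, a rule that is off by 0.4 kcal/mol or less eight times out of ten; in 432 of the 469 ranked pairs the lower member stays the same; for a single reaction energy the median shift is 3.5 kcal/mol: at least twice a difference's 0.2 kcal/mol; whether either level is right in itself, these counts do not say.

This pair: a change of 0.1 kcal/mol in the difference, within the 0.4 kcal/mol that covers eight pairs in ten; the ranking is the same both times: the 2-pyridyl member lies lower at M06-2X/def2-TZVP and at ωB97M-V/def2-TZVP.

How often such an estimate holds was counted on some computed cases of the class; for further cases it may hold less often.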